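`CCOC(=O)C[C:3](CC(=O)OCC)=[O+:6][O-:9]`

Keep your eye on two bonds, C3-O9 and C3-O6, as they stand in the reaction as drawn: `CCOC(=O)C[C:3](CC(=O)OCC)=[O+:6][O-:9]>>CCOC(=O)C[C:3]1(CC(=O)OCC)[O:6][O:9]1`. The step drawn here, read from left to right, is a closure of a carbonyl oxide to a dioxirane.

What do you see on the left? You have an open chain with no ring anywhere in it. C3 carries three neighbours: two carbon arms and O6. The link from C3 to O6 is drawn as a double bond. O6 bears a formal positive charge, and O9, bonded to O6 and to nothing else, bears a formal negative charge. The molecule as a whole has no net charge.

What are the two arms on C3? Each one is a methylene group leading on to an ethyl ester group, and the two are drawn alike. C3 carries no hydrogen.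

And on the right? You again have one molecule, this time with a three-membered ring made of C3, O6 and O9. Count the atoms on the two sides and you find the same ones, so the right side is an isomer of the left.

Which bond is new? C3-O9 forms, and it is the one new bond of the step. Which bond is gone? None is: C3-O6 drops to a single bond. What of the formal charges? The right side shows none. C3 has four neighbours here, two carbons and two oxygens, and each of its bonds is drawn single.

Reaction energies are differences between the reactant and the product, each at its lowest located minimum; the geometries come from B3LYP-D3(BJ)/def2-SVP and stay the same at both levels; all energies are electronic energies in the gas phase. For this step the calculation gives a reaction energy of -17.9 kcal/mol at B3LYP-D3(BJ)/def2-SVP and of -23.9 kcal/mol at ωB97M-V/def2-TZVP: the reaction energy shifts by -6.0 kcal/mol. Among the 32 steps counted for this class, the median shift is -4.6 kcal/mol and eight of ten fall between -5.9 kcal/mol and -3.8 kcal/mol; this step, one of those counted, lies under that span. On a further step of the class, the reaction energy at ωB97M-V/def2-TZVP is estimated as the one at B3LYP-D3(BJ)/def2-SVP less 4.6 kcal/mol, usually to within 1.3 kcal/mol, that span's farthest reach from its median; that margin is on the change of level alone. For this step the rule yields -17.9 kcal/mol less 4.6 kcal/mol, that is -22.5 kcal/mol; the value computed at ωB97M-V/def2-TZVP is -23.9 kcal/mol, 1.4 kcal/mol away, outside the margin; the rule aside, 6.0 kcal/mol separates the value at B3LYP-D3(BJ)/def2-SVP from the value at ωB97M-V/def2-TZVP.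

How often such an estimate holds was counted on some computed cases of the class; for further cases it may hold less often.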